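In `C=[C:1]=[C:6]=C.C[C:2](=O)[NH2:8]>>C=[C:1]([C:6](=C)[NH2:8])[C:2](C)=O`, the reacting atoms of butatriene are its two inner carbons, C1 and C6, joined to each other by the middle one of three cumulated double bonds; each of them bears a double bond to a methylene end and no hydrogen. The reacting atoms of acetamide are its carbonyl carbon C2, which bears a methyl group and a double bond to oxygen, and the nitrogen N8 of its amino group, which is bonded to C2 and bears two hydrogens. This step is classed by the bonds that change in it: a carbon-carbon bond forms, a carbon-nitrogen bond forms, a carbon-nitrogen bond breaks and a carbon-carbon double bond becomes a single bond; the other members are steps that start from two molecules, taken from a public data set and computed anew, that share this pattern. For the class it counts which bonds change and which of them share an atom, nothing else in the molecules; no member has more than 10 non-hydrogen atoms. The amide bond C2-N8 breaks, so acetamide is cut into two fragments, and these add across the middle double bond of butatriene: C2-C1 forms, N8-C6 forms, and C6-C1 drops to a single bond. At the saddle point, C1, C2, N8 and C6 make up a ring, and the changing bonds are its sides. The product `C=[C:6]([NH2:8])[C:1](=C)[C:2](C)=O` is a diene and a ketone: C1 now bears the acetyl group, C6 bears the amino group, and the single bond between them links two carbon-carbon double bonds. The geometries come from B3LYP-D3(BJ)/def2-SVP; the barriers, electronic energies in the gas phase, count from the separated molecules. At B3LYP-D3(BJ)/def2-SVP this step's barrier is 50.0 kcal/mol, at ωB97M-V/def2-TZVP 54.0 kcal/mol: a move by +4.0 kcal/mol. The 217 steps of its class computed alike show +3.7 kcal/mol in the median for that change, eight of ten between +2.1 kcal/mol and +5.5 kcal/mol: this step lies inside that span. Take the barrier at B3LYP-D3(BJ)/def2-SVP of a next step computed alike and add the median of its class; the barrier at ωB97M-V/def2-TZVP should lie within 1.8 kcal/mol of that: eight of ten or more of the counted steps lay inside. Two distances for this step: 4.0 kcal/mol between its barriers at B3LYP-D3(BJ)/def2-SVP and at ωB97M-V/def2-TZVP as they stand, 0.3 kcal/mol once the median is added (53.7 kcal/mol): the latter is within the allowance. This step is itself among the 217 steps counted.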